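`C/[N+:2]([O-:7])=[CH:8]/C1CC1.[CH:9]#[CH:4]>>C[N:2]1[O:7][CH:4]=[CH:9][C@H:8]1C1CC1`

`CC(=O)/[CH:8]=[N+:2](/C)[O-:7].[CH:9]#[CH:4]>>CC(=O)[C@@H:8]1[N:2](C)[O:7][CH:4]=[CH:9]1`

The pair shown is made of two reactions of a single class: each time, from left to right as drawn, a 1,3-dipolar cycloaddition of a nitrone to an alkyne.

Both reactions have the same partner and the same changes of bonding. On the left-hand side of each stand two separate molecules: the alkyne, with its triple bond C9-C4, and a nitrone, in which N2 carries a methyl group and a formal positive charge, O7 carries a formal negative charge, and C8-N2 is a double bond. On the right-hand side of each stands one neutral molecule with a ring of five atoms: N2, O7, C4, C9 and C8. The new bonds are C8-C9 and O7-C4. No bond is gone altogether: C8-N2 drops to a single bond and C9-C4 drops to a double bond. The changed group is the substituent on C8: a cyclopropyl ring in the cyclopropyl member, and an acetyl group, bound through its carbonyl carbon, in the acetyl member. On both sides it sits on C8, an atom whose bonds change.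

Either member's reaction energy is a difference between the separate, relaxed molecules of the two sides: right-hand side less left-hand side; structures are not part of the comparison: reactants and products are those optimised at B3LYP-D3(BJ)/def2-SVP for both levels; a difference of 1.0 kcal/mol or less is too close to call; above that, the lower reaction energy is the more negative or less positive one; the reaction energies compared are electronic ones, for the gas phase.

At B3LYP-D3(BJ)/def2-SVP the reaction energy of the cyclopropyl member is -50.4 kcal/mol and that of the acetyl member -48.0 kcal/mol: the cyclopropyl member is lower in reaction energy by 2.4 kcal/mol.

At ωB97M-V/def2-TZVP the cyclopropyl member shows a reaction energy of -50.3 kcal/mol, the acetyl member one of -50.4 kcal/mol; with a difference of 0.1 kcal/mol no lower member is named.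

Subtracting the cyclopropyl member's reaction energy from the acetyl member's gives the energy of a formal exchange: the acetyl member's reaction forwards, the cyclopropyl member's backwards.

Putting ωB97M-V/def2-TZVP in place of B3LYP-D3(BJ)/def2-SVP shifts the cyclopropyl member's reaction energy by +0.1 kcal/mol and the acetyl member's by -2.4 kcal/mol; that takes the difference from +2.4 kcal/mol to -0.1 kcal/mol: a change of 2.5 kcal/mol.

For this class the count runs over 474 pairs, which draw on 451 reactions: 0.7 kcal/mol is the median size of a difference's change, 1.0 kcal/mol that of a reaction energy's shift; in eight pairs out of ten the change is 1.9 kcal/mol or less; ranking is possible at B3LYP-D3(BJ)/def2-SVP for 310 pairs: at ωB97M-V/def2-TZVP the ranking comes out the same in 280, opposite in 1, too close to call in 29; this pair was itself counted for the class.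

Given a further pair from this class, the difference at B3LYP-D3(BJ)/def2-SVP is kept as the estimate at ωB97M-V/def2-TZVP, with 1.9 kcal/mol either way covering eight cases out of ten; of the 310 ranked pairs the ranking survives in 280; a difference changes by 0.7 kcal/mol in the median, a reaction energy on its own shifts by 1.0 kcal/mol: more, though not twice as much; the 1.9 kcal/mol reflects how the differences scatter, not how accurate either level is.

The rule, applied to this pair, misses by 2.5 kcal/mol, outside the 1.9 kcal/mol allowed; at B3LYP-D3(BJ)/def2-SVP the lower reaction energy belongs to the cyclopropyl member; at ωB97M-V/def2-TZVP the call is too close.

How often such an estimate holds was counted on some computed cases of the class; for further cases it may hold less often.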